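The tert-butyl member: `[Cl:9][C:4][Cl:5].CC(C)(C)C[C:1]#[CH:7]>>CC(C)(C)C[C:1]1=[CH:7][C:4]1([Cl:9])[Cl:5]`.

The difluoromethyl member: `[Cl:9][C:4][Cl:5].FC(F)C[C:1]#[CH:7]>>FC(F)C[C:1]1=[CH:7][C:4]1([Cl:9])[Cl:5]`.

One class holds both reactions shown: taken from left to right as drawn, either one is an addition of a singlet carbene to an alkyne (a cyclopropene forms).

One group is swapped between the two structures: a tert-butyl group in the tert-butyl member, a difluoromethyl group in the difluoromethyl member. Everything else in the drawings carries the same labels. The left-hand side of each reaction holds two separate molecules. One is the carbene, with its carbon C4 carrying the two chlorines Cl5 and Cl9. The other is a terminal alkyne, whose triple bond runs between C1 and C7. C7 is the end of the chain and C1 carries the side chain. The right-hand side of each reaction is one molecule, a cyclopropene with a three-membered ring. C1, C7 and C4 make up that ring, and the two chlorines are both on C4. Two bonds are new on the right-hand side: C4-C7 and C4-C1. Nothing drawn on the left is gone outright, but C7-C1 drops from a triple to a double bond. A methylene carbon links the swapped group to C1, on the left-hand side and the right-hand side alike, which places the group one atom beyond the atoms whose bonds change.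

Lower means further towards the negative; at 1.0 kcal/mol or less apart, two reaction energies are too close to call; reactants and products keep their gas-phase structures, and the solvent model is applied to these in a single-point calculation; for both members the reaction energy is taken between the separate, relaxed molecules of the two sides, right-hand side less left-hand side; the reaction energies compared are electronic ones, from the single level B3LYP-D3(BJ)/def2-SVP.

The reaction energies in the gas phase are -74.0 kcal/mol (the tert-butyl member) and -71.7 kcal/mol (the difluoromethyl member); the two differ by 2.3 kcal/mol, with the tert-butyl member the lower.

The tert-butyl member has a reaction energy of -73.5 kcal/mol in a conductor-like polarizable continuum model of toluene, the difluoromethyl member one of -71.3 kcal/mol, so that the tert-butyl member lies 2.2 kcal/mol lower.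

The difluoromethyl member's reaction energy less the tert-butyl member's equals the energy of an exchange on paper, in which the difluoromethyl member's reaction runs forwards and the tert-butyl member's backwards.

The shifts from the gas phase to the conductor-like model of toluene are +0.5 kcal/mol (the tert-butyl member) and +0.4 kcal/mol (the difluoromethyl member); the difference was +2.3 kcal/mol and becomes +2.2 kcal/mol: a change of 0.1 kcal/mol.

In this class, where 249 pairs of 147 reactions are counted, the median shift of a reaction energy is 0.3 kcal/mol in size, the median change of a difference 0.2 kcal/mol; eight in ten differences change by 0.4 kcal/mol or less; 101 pairs can be ranked in the gas phase, and in the conductor-like model of toluene the ranking is unchanged in 82, reversed in none and lost, as too close, in 19; this pair is one of the pairs counted for the class.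

For one more pair from the class, take the difference in the conductor-like model of toluene to be its value in the gas phase: within 0.4 kcal/mol of that value eight times out of ten; the ranking is kept in 82 of 101 ranked pairs; a difference changes by 0.2 kcal/mol in the median, a reaction energy on its own shifts by 0.3 kcal/mol: more, though not twice as much; the 0.4 kcal/mol reflects how the differences scatter, not how accurate the continuum model is.

The rule, applied to this pair, misses by 0.1 kcal/mol, within the 0.4 kcal/mol allowed; the tert-butyl member stays the lower member, in the gas phase and in the conductor-like model of toluene.

How often such an estimate holds was counted on some computed cases of the class; for further cases it may hold less often.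

With the geometries unchanged, a better level, ωB97M-V/def2-TZVP, gives gas-phase reaction energies of -67.5 kcal/mol for the tert-butyl member and -66.3 kcal/mol for the difluoromethyl member.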